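`C/[CH:6]=[N+:4](/C)[O-:2].CCC(=O)/[CH:1]=[CH:9]\C`

Five atoms make up the ring in which the bonds change: C6, N4 and O2 on one partner, C1 and C9 on the other. Drawn out, the reaction is `C/[CH:6]=[N+:4](/C)[O-:2].CCC(=O)/[CH:1]=[CH:9]\C>>CCC(=O)[C@@H:1]1[C@H:6](C)[N:4](C)[O:2][C@@H:9]1C`. As drawn, from left to right, this step is a 1,3-dipolar cycloaddition of a nitrone to an alkene.

The nitrone is `C/[CH:6]=[N+:4](/C)[O-:2]`: C6 is double-bonded to N4 and carries a methyl group, N4 carries a second methyl group and the positive charge, and O2 on N4 carries the negative charge. The alkene is `CCC(=O)/[CH:1]=[CH:9]\C`: C1 is double-bonded to C9, C1 carries the propanoyl group and C9 carries a methyl group. Two bonds form, C6-C1 and O2-C9, and these two close the ring. C6-N4 drops to a single bond, and C1-C9 drops to a single bond. The drawn product is `CCC(=O)[C@@H:1]1[C@H:6](C)[N:4](C)[O:2][C@@H:9]1C`: the ring runs from C1 to C6, N4, O2, C9 and back to C1, with the propanoyl group on C1 and a methyl group on each of C6, N4 and C9; N4 and O2 carry no formal charge there. The transition state in the calculation is exo, with the propanoyl group as the reference group on the alkene, and s-cis: the oxygen of the carbonyl group on C1 stands on the same side of its bond to C1 as the double bond C1-C9.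

Now the numbers. Unless something else is named, an energy here is an electronic energy at B3LYP-D3(BJ)/def2-SVP in the gas phase and a barrier is counted from the complex of the two partners. Bond orders are Wiberg bond orders in the IAO basis and charges are IAO charges. The atom pairs to watch on the climb are C6 with C1 and O2 with C9. 1% into the stretch of the path in which the bonds change, the electronic energy at B3LYP-D3(BJ)/def2-SVP in the gas phase stands at 4.4 kcal/mol above the complex of the two partners; C6-C1 is 2.94 Å long (bond order 0.04), O2-C9 is 2.45 Å long (0.09).

Where does the transition state lie? The transition state is reached at 52% of the stretch of the path in which the bonds change. How high is the barrier there? The calculation gives a barrier that comes to 14.4 kcal/mol above the complex of the two partners, in electronic energy at B3LYP-D3(BJ)/def2-SVP in the gas phase. Beside it stands a barrier that comes to 16.1 kcal/mol above the complex of the two partners, in electronic energy at ωB97M-V/def2-TZVP//B3LYP-D3(BJ)/def2-SVP in the gas phase. How far have the two forming bonds come at that point? Early or late is judged here by the bond orders: on average the two forming bonds have come 41% of their way at the transition state (early under 40%, late over 60%), which makes it central; the place on the way, in per cent of the stretch, is a second measure. Along the path the bonds change in one stage.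

Past the transition state, read C6-C1 and O2-C9 again. 96% into the stretch of the path in which the bonds change, the electronic energy at B3LYP-D3(BJ)/def2-SVP in the gas phase stands at 8.6 kcal/mol below the complex of the two partners; C6-C1 is 1.73 Å long (bond order 0.85), O2-C9 is 1.51 Å long (0.88).

The path goes on beyond the point at 96% of that stretch: the energy there is still 6.0 kcal/mol above the minimum at the product end of the path. The step has a reaction energy that comes to -14.6 kcal/mol between the minima at the two ends of the path, in electronic energy at B3LYP-D3(BJ)/def2-SVP in the gas phase.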